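Which bonds have to be made and broken? In `C/[N:5]=[C:9](\c1cccc(Cl)c1)[N:4]=[N+:2]=[N-:7]>>C[n:5]1[c:9](-c2cccc(Cl)c2)[n:4][n:2][n:7]1`, N5-N7 has to form, and none has to break. The step drawn here, read from left to right, is an azide-tetrazole ring closure. What do you have on the left, `C/[N:5]=[C:9](/[N:4]=[N+:2]=[N-:7])c1cccc(Cl)c1`? You have an imidoyl azide. Start at the carbon C9: it carries a phenyl ring with a chlorine in the meta position, a double bond to N5 and a single bond to N4. What sits at N5? A methyl group. N4 starts the azide chain of N4, N2 and N7, in which N2 bears the formal plus charge and N7 the formal minus charge. Now look at the right, `C[n:5]1[n:7][n:2][n:4][c:9]1-c1cccc(Cl)c1`, a tetrazole. The new bond N5-N7 closes a five-membered ring of N5, C9, N4, N2 and N7, with no formal charge on any atom. N5 now bears the methyl group, C9 and N7. N5-C9 and N4-N2 drop to single bonds, and C9-N4 gains double-bond character. The geometries come from B3LYP-D3(BJ)/def2-SVP; the barriers, electronic energies in the gas phase, count from the reactant at its lowest located minimum. At M06-2X/def2-TZVP this step's barrier is 16.7 kcal/mol, at ωB97M-V/def2-TZVP 13.8 kcal/mol: a move by -2.9 kcal/mol. The moves of 430 steps computed alike in its class have the median -3.4 kcal/mol; the middle eight tenths reach from -3.6 kcal/mol to -2.9 kcal/mol: this step lies at the upper edge of that span. The ωB97M-V/def2-TZVP barrier of a next step computed alike is estimated from its M06-2X/def2-TZVP barrier by adding the class's median, and 0.5 kcal/mol is the allowance: among the steps counted the allowance covered eight of ten or more. With nothing added this step's barriers at M06-2X/def2-TZVP and at ωB97M-V/def2-TZVP lie 2.9 kcal/mol apart; the sum with the median, 13.3 kcal/mol, is 0.5 kcal/mol off, within the allowance. This step is itself among the 430 steps counted.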